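A: Take these structures: `c1c(ccc(/C=C/C(=O)O[c:6]2[cH:5][c:8](ccc2C(C)=O)OC)c1)Cl.[CH3:4]>>c1c(ccc(c1)Cl)/C=C/C(=O)O[C:6]1C(C(C)=O)=CC=[C:8]([C@@H:5]1[CH3:4])OC`. The forecaster thought at once of a price: the new bond at C5 should cost the ring its aromatic stabilisation.

B: What kind of step is this?

A: The change drawn is an attack of a small carbon radical at a ring carbon of a six-membered aromatic ring.

B: And where would the unpaired electron go?

A: The forecaster reasoned that it would spread over C6, C8 and the ring carbon para to C5. The forecaster expected an exothermic step that should pay for the lost stabilisation with a moderate barrier.

B: What sits around C5?

A: C5 carries hydrogen and lies between C6 and C8. C8 bears the methoxy group and C6 the ester oxygen. The forecaster argued that these oxygens should stabilise the developing radical a little. It reasoned too that they should make C5 relatively electron-rich, which would not help a slightly nucleophilic methyl radical.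

B: And the acetyl group?

A: The forecaster judged that it could only withdraw electron density mildly through the ring. It assumed a small penalty from the two flanking groups.

B: What is the net effect on the barrier?

A: The forecaster concluded that these effects should roughly cancel, leaving a barrier close to that of methyl addition to plain benzene. It thought that attraction to this large substrate might lower the figure slightly.

B: And the geometry of the transition state?

A: The forecaster pictured an early transition state, with C5-C4 long and C5 only starting to pyramidalize.

B: Now the calculation. On what footing?

A: Counting starts at the separated molecules, in gas-phase electronic energy. Behind both geometries and energies stands OrbMol v2 (a neural network potential).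

B: How high is the climb?

A: The computation returns a barrier that comes to 7.4 kcal/mol. The blind forecast of 7.5 kcal/mol for the barrier lay 0.1 kcal/mol too high. The path was followed from a single initial conformer.

B: What about the two sides of the step?

A: They stand apart by a -19.0 kcal/mol reaction energy between the isolated, relaxed molecules of the two sides.

B: Which ring bonds at C5 should we look at?

A: The reactant shows C6-C5 of length 1.37 Å at the start of the path beside C8-C5 of length 1.39 Å at the start of the path. The transition state has C6-C5 of length 1.40 Å in the transition state and C8-C5 measuring 1.42 Å at the saddle. The product carries C6-C5 at 1.49 Å in the path's last minimum, C8-C5 measuring 1.50 Å at the product end and C5-C4 measuring 1.54 Å at the product end.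

B: And the new bond at the transition state?

A: The computed structure shows C5-C4 at 2.18 Å at the transition state. The guess of 2.29 Å for C5-C4 turned out 0.11 Å too long. The potential stands in for ωB97M-V with def2-TZVPD. A shift fitted to DFT on related steps raised the energy of the separated reactants by four tenths of a kcal/mol.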